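Read the groups off `O=[N+](c1c(/C=C/C(c2ccccc2NC(=O)NS(=O)(c2ccc(C)cc2)=O)=O)[c:5]c(cc1)OC[CH:6]=[CH2:1])[O-]>>c1(c([c:5]2c(OC[C@@H:6]2[CH2:1])cc1)/C=C/C(=O)c1c(NC(=O)NS(=O)(=O)c2ccc(C)cc2)cccc1)[N+]([O-])=O`: C5 is a ring carbon bearing the radical, flanked by the carbon with the allyl ether oxygen and the carbon with the unsaturated ketone chain. A nitro group sits on the ring next to the chain-bearing carbon. The ether oxygen carries a methylene group, and that methylene carries C6, which is doubly bonded to the terminal carbon C1. One bond forms, C6-C5, and C1-C6 becomes a single bond. In the product, C1 carries the radical as a methylene group outside the new ring.

This is a five-membered ring closure by an aryl radical on an allyl group.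

The forecaster reasoned that an aryl radical would be very reactive, since its unpaired electron would have no delocalisation to lose. It argued that trading an alkene pi bond for a carbon-carbon sigma bond would release much energy. The transition state should therefore be early, with a long forming bond. The forecaster expected the short tether through oxygen and one methylene group to add some cost. The forecaster judged that the neighbouring side chain and the electron-poor ring would roughly cancel. The barrier should thus be low but above zero.

How long are the two bonds at the saddle point? The computation gives C6-C5 measuring 2.31 Å at the saddle point, alongside C1-C6 measuring 1.34 Å at the saddle point. The forecast of 2.32 Å for C6-C5 ended up 0.01 Å too long. For the alkene bond, the comparison is C1-C6 measuring 1.33 Å at the path's reactant end. The closed structure shows C6-C5 measuring 1.52 Å at the product end of the path, beside a C1-C6 length of 1.48 Å at the path's product end.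

What is the barrier? Gas-phase electronic energy is meant, counted from the minimum on the reactant side. OrbMol v2 (a neural network potential) gave the geometries and energies. This ring closure has a 2.2 kcal/mol barrier. The blind guess of 5.5 kcal/mol for the barrier turned out 3.3 kcal/mol too high. In energy, the step comes with a reaction energy of -33.1 kcal/mol, between the two end minima. The path began from a single initial conformer. The potential was trained to match ωB97M-V with def2-TZVPD.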